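Which bonds have to be made and broken in `CC[N+:3](=[CH2:8])[O-:2].O=C1OC[CH:1]=[CH:6]1>>CC[N:3]1[CH2:8][C@@H:6]2C(=O)OC[C@@H:1]2[O:2]1`?

The step drawn here, read from left to right, is a 1,3-dipolar cycloaddition of a nitrone to an alkene. Two bonds form, C8-C6 and O2-C1, and none is drawn as breaking. C8-N3 drops to a single bond, and C6-C1 drops to a single bond. The nitrone carries a positive formal charge on N3 and a negative one on O2; N3 also bears an ethyl group, and C8 is a methylene end with two hydrogens. Its partner is a five-membered cyclic ester with a double bond between C1 and C6. C6 is bonded to the carbonyl carbon of the ester group, C1 is bonded to the ring methylene next to the ring oxygen, and each of the two carries one hydrogen. The product is one neutral molecule, with no formal charge on N3 or O2. Its new five-membered ring holds N3, C8, C6, C1 and O2, and it shares the C6-C1 bond with the ester ring. C6 and C1 are drawn as stereocentres. At the saddle point the reacting atoms form a ring of five atoms, and the shape is endo.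

A solvent model enters by single points alone, on the geometries optimised in the gas phase; one level serves throughout, B3LYP-D3(BJ)/def2-SVP, and the energies are electronic; every barrier is taken from the separated molecules. For this step the calculation gives a barrier of 3.6 kcal/mol in the gas phase and of 8.2 kcal/mol in a conductor-like polarizable continuum model of acetonitrile: a change of +4.6 kcal/mol. Among the steps counted for the class, 489 in all, eight of ten shifts lie from +1.6 kcal/mol to +4.4 kcal/mol, around a median of +3.0 kcal/mol; this step, itself counted, lies above that span. When a further step of the class is taken up, add 3.0 kcal/mol to the value in the gas phase, and the result estimates that step's barrier in the conductor-like model of acetonitrile, plus or minus 1.4 kcal/mol (so far does the span reach from its median); the margin speaks of the shift alone and leaves open whether the continuum model is right. For the step at hand, 3.6 kcal/mol plus 3.0 kcal/mol gives 6.6 kcal/mol; the calculation in the conductor-like model of acetonitrile gives 8.2 kcal/mol, so that 1.6 kcal/mol lies between the two, outside the margin; without the 3.0 kcal/mol of the rule the gap is 4.6 kcal/mol.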